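`Fc1ccccc1[C:7]#[N+:4][O-:3].C1CC1[C:2]#[CH:5]>>Fc1ccccc1-[c:7]1[n:4][o:3][c:2](C2CC2)[cH:5]1`

`Fc1ccccc1[C:7]#[N+:4][O-:3].FC(F)(F)[C:2]#[CH:5]>>Fc1ccccc1-[c:7]1[n:4][o:3][c:2](C(F)(F)F)[cH:5]1`

As drawn, from left to right, either reaction is a 1,3-dipolar cycloaddition of a nitrile oxide to an alkyne.

The cyclopropyl member and the trifluoromethyl member share the same nitrile oxide. In it a benzene ring carries fluorine on one carbon and, on the neighbouring ring carbon, the unit C7, N4, O3: C7 is triple-bonded to N4, which bears a formal positive charge, and N4 is singly bonded to O3, which bears a formal negative charge. The partner in each member is a terminal alkyne, with C5 triple-bonded to C2; C5 carries the hydrogen. Two bonds form: C7-C5 joins the nitrile oxide carbon to the hydrogen-bearing alkyne carbon, and O3-C2 joins the oxygen to the substituted alkyne carbon. No bond breaks as drawn; C7-N4 and C5-C2, triple bonds in the reactants, remain in the product as bonds of the new ring. The one change between the members is the group on C2: a three-membered carbon ring in the cyclopropyl member, attached through one of its carbons, and a carbon bearing three fluorines in the trifluoromethyl member. That group sits directly on a reacting atom, one at which a new bond forms. Each product is an isoxazole, a ring of five atoms in the sequence O3, N4, C7, C5, C2. The fluorophenyl ring stays on C7, C5 keeps its hydrogen, and the group stays on C2, beside the ring oxygen O3.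

Gaps of 1.0 kcal/mol or less are left uncalled; for either member a barrier is the height above the separated molecules; the level and the medium stay the same throughout: B3LYP-D3(BJ)/def2-SVP, in the gas phase; each structure is optimised at B3LYP-D3(BJ)/def2-SVP, and the harmonic frequencies are computed on it at the same level; 298.15 K and 1 atm, ideal gas, are the conditions of the free energies; two freely moving molecules have become one body at the saddle point, which trades translation and rotation for vibration, and the free energy counts this trade where the electronic energy does not.

The barriers in electronic energy are 10.8 kcal/mol for the cyclopropyl member and 8.3 kcal/mol for the trifluoromethyl member: the trifluoromethyl member has the lower barrier, by 2.5 kcal/mol.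

The cyclopropyl member's barrier stands at 22.5 kcal/mol and the trifluoromethyl member's at 20.5 kcal/mol in free energy; the trifluoromethyl member's is the lower by 2.0 kcal/mol.

The change from electronic energy to free energy moves the cyclopropyl member's barrier by +11.7 kcal/mol and the trifluoromethyl member's by +12.2 kcal/mol; the gap, the trifluoromethyl member's barrier less the cyclopropyl member's, goes from -2.5 kcal/mol to -2.0 kcal/mol: a move of 0.5 kcal/mol.

With 182 pairs of 139 reactions of this class counted, by size, the median move is 12.2 kcal/mol for a barrier and 0.6 kcal/mol for a gap, and eight gaps of ten move by 1.2 kcal/mol or less; 99 of the pairs have a gap that is called in electronic energy: in free energy the order is kept in 81 of these, turned round in 1 and too close to call in 17; the count takes in this pair too.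

With a further pair of the class in view, what the gap is in electronic energy serves as the estimate in free energy, and eight of ten stay within 1.2 kcal/mol of that; the barriers themselves move at least twice as far: 12.2 kcal/mol in the median against 0.6 kcal/mol; the 1.2 kcal/mol comes from the spread of the gaps' moves and says nothing of the error of the harmonic treatment.

This pair's own move of the gap, 0.5 kcal/mol, lies within the 1.2 kcal/mol that covers eight cases of ten; the trifluoromethyl member has the lower barrier in electronic energy and in free energy alike: the order holds.

How often such an estimate holds was counted on some computed cases of the class; for further cases it may hold less often.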